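How far can the median of a class stand in for one of its members? To ask that with care, one reaction has to be read from its drawings before a single energy is named.

The reactant is `C[C:7](=[CH2:9])[C:4](C)(O)[CH:6]=O`. C4 carries a methyl group, a hydroxyl group, the aldehyde carbon C6 and the vinylic carbon C7, and C7 is doubly bonded to the methylene end C9. The product is `C/[C:7]([CH2:9][CH:6]=O)=[C:4](/C)O`. There the aldehyde carbon is attached to C9. So C9-C6 forms and C4-C6 breaks. In the drawings C4-C7 rises to a double bond, while C9-C7 drops to a single bond. The formyl group moves from one end of a three-carbon unit to the other end, and the four reacting atoms C4, C7, C9 and C6 form a ring of four atoms at the transition state.

What do the members share, and over how many reactions is the counting done? What makes these reactions one class: C9-C6 forms, C4-C6 breaks, and C4-C7 and C9-C7 change their bond order; one reactant molecule; the RGD1 data set, computed anew at B3LYP-D3(BJ)/def2-SVP. Nothing else is shared by rule. The numbers of the class are counted over 55 of the reactions of this class from the RGD1 data set that we have computed anew, each with a path of our own that joins its two ends.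

What has to be known next is the geometry of the saddle points. How wide is the spread of the breaking bond? The transition states counted here span a 10th-percentile C4-C6 length of 1.76 Å at the transition states of the class and a 90th-percentile C4-C6 length of 2.33 Å. What does that spread say about this one molecule, left out of the count? For the breaking bond, the class card's estimate of 1.94 Å for C4-C6 at the transition state, made without this reaction, came out 0.08 Å too short. For the forming bond, the class card's estimate of 1.95 Å for C9-C6 at the transition state, made without this reaction, came out 0.08 Å too short. And how do the two distances stand to one another at this reaction's own saddle point? In the optimised structure, C9-C6 at the transition state, 2.03 Å, and C4-C6, 2.02 Å, are about the same. On its place along the path, the transition state is central.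

Only now do the energies come in, and a convention has to be fixed ahead of them: energies are given in electronic energy at ωB97M-V/def2-TZVP//B3LYP-D3(BJ)/def2-SVP in the gas phase, unless something else is named, and a barrier is counted from the minimum at the reactant end of the path.

What is the anchor? The count over the computed members yields a median barrier of the class of 66.0 kcal/mol in electronic energy above the minimum at the reactant end of the path. How high does the upper end of the distribution reach? It reaches a 90th-percentile barrier of the class of 89.3 kcal/mol. A median is a statement about the count, and this reaction's own barrier is a separate matter. What, then, does the card say for this case when the case itself is set aside? Here the class card's estimate of 66.2 kcal/mol for the barrier in electronic energy above the minimum at the reactant end of the path at ωB97M-V/def2-TZVP//B3LYP-D3(BJ)/def2-SVP in the gas phase, made without this reaction, came out 8.3 kcal/mol too high. How good is such an estimate across the count? Tested on itself, the card shows a mean absolute error of 13.1 kcal/mol for the card's own estimate of the barrier in electronic energy (the median of the other members), each member left out in turn. How often does it land close? By the same test, for 7% of the members the left-out estimate lies within two kcal/mol of the calculated barrier.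

What remains is the direction of the energy change. As a background, the count has a median reaction energy of the class of 6.2 kcal/mol in electronic energy. For this molecule the two ends of the path are separated by a reaction energy of -4.2 kcal/mol in electronic energy between the minima at the two ends of the path at ωB97M-V/def2-TZVP//B3LYP-D3(BJ)/def2-SVP in the gas phase. And the number against which the estimate was held? For the shift of the formyl group from C4 to C9 the calculation finds a barrier of 57.9 kcal/mol in electronic energy above the minimum at the reactant end of the path at ωB97M-V/def2-TZVP//B3LYP-D3(BJ)/def2-SVP in the gas phase.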